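Notes to self on the ring opening of `Nc1c[nH]cn1` to `N=CN=C=CN`. The forecaster could see the two structures, the bonds that change, and which level and medium would be used. It could see no energy, no distance and no bond order from the calculation.

What the drawing says, with labels: `[n:7]1[c:4]([NH2:6])[cH:3][nH:2][cH:5]1>>[N:7](=[C:4]=[CH:3][NH2:6])[CH:5]=[NH:2]`. The reactant is a five-membered ring made of N7, C4, C3, N2 and C5, and the amino nitrogen N6 hangs on C4. In the product N6 sits on C3, and the ring is gone. So N6-C3 forms, N6-C4 breaks, and C3-N2 breaks. What is left is an open chain, with C4 doubly bonded on both sides and N2 at the end as an imine nitrogen on C5.

Now the forecast. The forecaster reasoned that three bonds change in one motion and that the stabilization of the ring would be lost entirely. It reasoned that the reactant offers no leaving group and that the amino group should hold the ring in place. To the forecaster, a shift of the amino group across the neighbouring carbon-carbon bond, coupled to cleavage of a ring bond, should be among the hardest rearrangements open to a small heterocycle. The forecaster expected a barrier beyond the reach of ordinary thermal chemistry.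

On geometry, the forecaster pictured N6 shared between C4 and C3 in a three-centre arrangement, so it expected the new N6-C3 contact to be still stretched beyond a normal single bond. The forecaster thought that C3-N2 should already be largely broken, so that C3 could accept the incoming nitrogen. The forecaster concluded that, with migration and opening both advanced, the transition state would be late.

Then the calculation. For the geometry of the saddle point it gives N6-C3 at 1.86 Å and N6-C4 at 1.44 Å and C3-N2 at 2.55 Å at the transition state. For reference, the calculation puts the ring bond at a C3-N2 distance of 1.39 Å at the reactant end of the path, and the finished new bond at an N6-C3 distance of 1.43 Å at the product end of the path.

A note on terms before going on: by bond order is meant the Wiberg bond order in the IAO basis, by charge the IAO charge, at B3LYP-D3(BJ)/def2-SVP. On progress, the calculation finds that C3-N2 has covered 87% of the way to its product bond order at the transition state, while N6-C3 has covered 48% of the way to its product bond order. For the old amino bond, N6-C4 has covered 18% of the way to its product bond order. On sequence, along the path N6-C3 lags behind C3-N2, and along the path N6-C3 changes before N6-C4. As for the overall shape, the path runs in two stages through a single transition state, with no minimum between them. The average is worth keeping too: on average the three forming and breaking bonds stand at 51% of their change in bond order at the transition state.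

The charges from the calculation are worth a line for N2, the atom set free by the opening. It carries a charge of -0.23 e on N2 at the reactant end of the path and a charge of -0.48 e on N2 at the transition state.

Energies next, with the convention stated once: barriers are counted from the minimum at the reactant end of the path; unless something else is named they are given in electronic energy, in the gas phase, at M06-2X/def2-TZVP//B3LYP-D3(BJ)/def2-SVP. The calculation gives a barrier of 96.1 kcal/mol in electronic energy above the minimum at the reactant end of the path at M06-2X/def2-TZVP//B3LYP-D3(BJ)/def2-SVP in the gas phase. For the other end of the path it gives a reaction energy of 52.7 kcal/mol in electronic energy between the minima at the two ends of the path at M06-2X/def2-TZVP//B3LYP-D3(BJ)/def2-SVP in the gas phase. As a check across functionals, on this one geometry the barrier in electronic energy above the minimum at the reactant end of the path in the gas phase comes to 95.1 kcal/mol at B3LYP-D3(BJ)/def2-SVP, 93.8 kcal/mol at ωB97M-V/def2-TZVP and 96.1 kcal/mol at M06-2X/def2-TZVP.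

Verdicts, item by item. On the height of the climb: the blind forecast of 86.0 kcal/mol for the barrier in electronic energy above the minimum at the reactant end of the path at M06-2X/def2-TZVP//B3LYP-D3(BJ)/def2-SVP in the gas phase came out 10.1 kcal/mol too low. On the new bond: the blind forecast of 1.75 Å for N6-C3 at the transition state came out 0.11 Å too short, which counts as a hit. On the ring bond: the forecast of 2.05 Å for C3-N2 came out 0.50 Å too short. On where the saddle point lies along the path: the blind forecast that the transition state would be late does not hold: the saddle point is central.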